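What happens to the silyl group of `C1COC([C:2]2=[CH:5][CH:6]=[CH:9][C@H:8]2[SiH3:4])O1` when it shifts to a neighbouring ring atom?

Let us start with the drawing and take it slowly. There is a five-membered carbon ring with two double bonds and one saturated carbon, and a second five-membered ring, the dioxolanyl group with its two oxygens, hangs on the carbon ring as a substituent. Now the labels. C8 is the saturated ring atom, and it carries a hydrogen and the silyl group. C9 is one ring neighbour of C8, and it carries only a hydrogen. C2 is the other ring neighbour of C8, and it carries the dioxolanyl group. Silicon has these two neighbours to go to, and that is the fork.

Path 1 goes to the hydrogen-bearing neighbour: `C1COC([C:2]2=[CH:5][CH:6]=[CH:9][C@H:8]2[SiH3:4])O1>>C1COC([C:2]2=[CH:8][C@H:9]([SiH3:4])[CH:6]=[CH:5]2)O1`. Here Si4-C9 forms and Si4-C8 breaks. C8-C2 and C6-C5 each rise to a double bond, while C9-C6 and C5-C2 each drop to a single bond.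

Path 2 goes to the substituted neighbour: `C1COC([C:2]2=[CH:5][CH:6]=[CH:9][C@H:8]2[SiH3:4])O1>>C1COC([C@@:2]2([SiH3:4])[CH:8]=[CH:9][CH:6]=[CH:5]2)O1`. Here Si4-C2 forms and Si4-C8 breaks. C8-C9 and C5-C6 each rise to a double bond, while C2-C5 and C6-C9 each drop to a single bond. In this product C2 carries the silyl group and the dioxolanyl group at once.

Two questions are open. How far has each path come at its transition state, and how high is each barrier from the shared reactant?

Take the geometry of path 1 to begin with. Its optimised saddle point has 2.14 Å for Si4-C9 and 2.17 Å for Si4-C8 at the transition state of path 1. To judge progress we need a measure, and by bond order is meant the Wiberg bond order in the IAO basis, at B3LYP-D3(BJ)/def2-SVP. With that measure, on average the two forming and breaking bonds stand at 54% of their change in bond order at the transition state of path 1.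

Path 2 gets the same treatment. Its saddle point has 2.19 Å for Si4-C2 and 2.14 Å for Si4-C8 at the transition state of path 2. In the calculation, on average the two forming and breaking bonds stand at 47% of their change in bond order. Placing both saddle points on their paths, the transition state is central in both paths.

Now for the energies. Here the level is ωB97M-V/def2-TZVP//B3LYP-D3(BJ)/def2-SVP in the gas phase, energies are told in electronic energy and a barrier is measured from the reactant at its lowest located minimum, save where something else is named. From path 1 to path 2 the barrier in electronic energy above the reactant at its lowest located minimum at ωB97M-V/def2-TZVP//B3LYP-D3(BJ)/def2-SVP in the gas phase goes down by 1.3 kcal/mol, from 14.2 kcal/mol to 12.9 kcal/mol. Path 2 is favoured over path 1, of the paths computed.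

What, then, do the two transition states look like side by side? The two paths are about the same in the Si4-C8 distance and the synchronicity, all at the transition state. The contrast lies in the mean progress of the two bonds at silicon: the mean share of their change in bond order that the two forming and breaking bonds have made at the transition state of path 1, 54%, is larger than that at the transition state of path 2, 47%. Within path 2, the two distances at silicon compare like this: Si4-C8 at the transition state of path 2, 2.14 Å, is shorter than Si4-C2, 2.19 Å.

And what about the two products, each set against the reactant? The reaction energy in electronic energy between the reactant and the product, each at its lowest located minimum at ωB97M-V/def2-TZVP//B3LYP-D3(BJ)/def2-SVP in the gas phase on path 1, 1.5 kcal/mol, and that on path 2, 2.1 kcal/mol, are about the same.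

The same two saddle points have a second pair of barriers beside them: the barrier in electronic energy above the reactant at its lowest located minimum at B3LYP-D3(BJ)/def2-SVP in the gas phase on path 1, 16.2 kcal/mol, is higher than that on path 2, 14.5 kcal/mol.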